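The bonds to be made in `O=[N+]([O-])[C:3](/[CH:6]=[CH:4]/CCCC[CH:7]=[CH2:5])=[CH2:2]>>O=[N+]([O-])[C:3]1=[CH:6][C@@H:4]2CCCC[C@H:7]2[CH2:5][CH2:2]1` are C4-C7 and C2-C5. No bond breaks in the drawing. C3-C2, C4-C6 and C7-C5 each drop to a single bond, and C6-C3 rises to a double bond. The nitro group stays on C3, and a chain of four methylene groups links C4 to C7. The product as drawn holds two fused six-membered rings. The step drawn here, read from left to right, is an intramolecular Diels-Alder reaction. The saddle point on this path has a trans ring fusion.

How high does this saddle point stand above the reactant, and how far does that figure move with the kind of energy counted, with the level of theory and with the surrounding medium? Energies are given in electronic energy at ωB97M-V/def2-TZVP//B3LYP-D3(BJ)/def2-SVP in the gas phase and a barrier is counted from the reactant at its lowest located minimum, unless something else is named. For the step drawn, the calculation finds a barrier that comes to 18.7 kcal/mol in electronic energy above the reactant at its lowest located minimum at ωB97M-V/def2-TZVP//B3LYP-D3(BJ)/def2-SVP in the gas phase.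

Zero-point energy is the vibrational energy that a molecule keeps even in its lowest vibrational state. With this term included, the step has a barrier that comes to 19.8 kcal/mol in electronic energy with zero-point energy above the reactant at its lowest located minimum at ωB97M-V/def2-TZVP//B3LYP-D3(BJ)/def2-SVP in the gas phase. As a shift, at B3LYP-D3(BJ)/def2-SVP in the gas phase, electronic energy with zero-point energy in place of electronic energy raises the barrier, counted from the reactant at its lowest located minimum, by 1.1 kcal/mol. Enthalpy comes next, with a barrier that comes to 18.3 kcal/mol in enthalpy above the reactant at its lowest located minimum at ωB97M-V/def2-TZVP//B3LYP-D3(BJ)/def2-SVP in the gas phase. As a shift, at B3LYP-D3(BJ)/def2-SVP in the gas phase, enthalpy in place of electronic energy moves the barrier, counted from the reactant at its lowest located minimum, by 0.4 kcal/mol: the two values count as about the same. The next entry is a barrier that comes to 23.6 kcal/mol in free energy (harmonic, 1 atm) above the reactant at its lowest located minimum at ωB97M-V/def2-TZVP//B3LYP-D3(BJ)/def2-SVP in the gas phase. The matching shift reads in a clause of its own: at B3LYP-D3(BJ)/def2-SVP in the gas phase, free energy (harmonic, 1 atm) in place of electronic energy raises the barrier, counted from the reactant at its lowest located minimum, by 4.9 kcal/mol. A separate treatment of the low modes leads to a barrier that comes to 22.1 kcal/mol in free energy (low modes after Grimme, 1 atm) above the reactant at its lowest located minimum at ωB97M-V/def2-TZVP//B3LYP-D3(BJ)/def2-SVP in the gas phase. For this treatment, at B3LYP-D3(BJ)/def2-SVP in the gas phase, free energy (low modes after Grimme, 1 atm) in place of electronic energy raises the barrier, counted from the reactant at its lowest located minimum, by 3.4 kcal/mol. A change of standard state leads to a barrier that comes to 23.6 kcal/mol in free energy (harmonic, 1 M) above the reactant at its lowest located minimum at ωB97M-V/def2-TZVP//B3LYP-D3(BJ)/def2-SVP in the gas phase, and with the low modes treated as before it leads to a barrier that comes to 22.1 kcal/mol in free energy (low modes after Grimme, 1 M) above the reactant at its lowest located minimum at ωB97M-V/def2-TZVP//B3LYP-D3(BJ)/def2-SVP in the gas phase.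

What do other levels make of the same geometries? Keeping the structures of the saddle point and of the minima on both sides as B3LYP-D3(BJ)/def2-SVP gave them, the barrier in electronic energy above the reactant at its lowest located minimum in the gas phase is 12.4 kcal/mol at B3LYP-D3(BJ)/def2-SVP, 19.3 kcal/mol at B3LYP/6-31G(d), 15.4 kcal/mol at B3LYP-D3(BJ)/def2-TZVP, 17.8 kcal/mol at M06-2X/def2-TZVP and 18.7 kcal/mol at ωB97M-V/def2-TZVP. Taken one at a time against the level of the geometries, from B3LYP-D3(BJ)/def2-SVP to B3LYP/6-31G(d)//B3LYP-D3(BJ)/def2-SVP the barrier, counted from the reactant at its lowest located minimum, rises by 6.9 kcal/mol; both barriers are in electronic energy in the gas phase. In the same comparison, from B3LYP-D3(BJ)/def2-SVP to B3LYP-D3(BJ)/def2-TZVP//B3LYP-D3(BJ)/def2-SVP the barrier, counted from the reactant at its lowest located minimum, rises by 3.0 kcal/mol; both barriers are in electronic energy in the gas phase. Likewise, from B3LYP-D3(BJ)/def2-SVP to M06-2X/def2-TZVP//B3LYP-D3(BJ)/def2-SVP the barrier, counted from the reactant at its lowest located minimum, rises by 5.4 kcal/mol; both barriers are in electronic energy in the gas phase.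

The medium is the last variable. For a polarizable continuum, going from the gas phase to a conductor-like polarizable continuum model of acetonitrile at B3LYP-D3(BJ)/def2-SVP, in electronic energy, lowers the barrier, counted from the reactant at its lowest located minimum, by 1.1 kcal/mol. With a second model of the same solvent, going from the gas phase to the SMD (solvation model based on density) continuum model of acetonitrile at B3LYP-D3(BJ)/def2-SVP, in electronic energy, lowers the barrier, counted from the reactant at its lowest located minimum, by 1.3 kcal/mol. The other solvent enters in the same two ways. In the continuum form, going from the gas phase to a conductor-like polarizable continuum model of toluene at B3LYP-D3(BJ)/def2-SVP, in electronic energy, moves the barrier, counted from the reactant at its lowest located minimum, by 0.5 kcal/mol: the two values count as about the same. With its second model, going from the gas phase to the SMD (solvation model based on density) continuum model of toluene at B3LYP-D3(BJ)/def2-SVP, in electronic energy, moves the barrier, counted from the reactant at its lowest located minimum, by 0.6 kcal/mol: the two values count as about the same.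

The path ends with a reaction energy of -49.0 kcal/mol in electronic energy between the minima at the two ends of the path at B3LYP-D3(BJ)/def2-SVP in the gas phase. The step has a reaction energy of -50.4 kcal/mol in electronic energy between the minima at the two ends of the path at ωB97M-V/def2-TZVP//B3LYP-D3(BJ)/def2-SVP in the gas phase.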